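`c1cncc(-[n:9]2[n:7][cH:4][n:1][n:5]2)c1>>c1cncc([N-:9][N+:7]#[CH:4])c1.[N:1]#[N:5]`

`CC(C)(C)[n:9]1[n:7][cH:4][n:1][n:5]1>>CC(C)(C)[N-:9][N+:7]#[CH:4].[N:1]#[N:5]`

The two reactions shown share their class: either one, taken from left to right as drawn, is a loss of dinitrogen from a 2-substituted tetrazole to a nitrile imine.

Both the 3-pyridyl member and the tert-butyl member start from the same core: a tetrazole ring of five atoms, running N9, N7, C4, N1, N5 and back to N9, with the substituent on N9 and a hydrogen on C4. The left-hand side is one molecule in each case. The right-hand side is two: an open chain of N9, N7 and C4, and a free dinitrogen made of N1 and N5. Two ring bonds are gone on the right, C4-N1 and N9-N5, and that cuts the ring into those two pieces. No new connection between atoms appears. What the right-hand side has in their place is a triple bond in C4-N7 and a triple bond in N5-N1, both of them ring bonds on the left. Formal charges come in with the chain: minus on N9, plus on N7.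

Now the one change. The 3-pyridyl member carries the 3-pyridyl group on N9, bonded through a ring carbon; the tert-butyl member carries the tert-butyl group there, bonded through its quaternary carbon. N9 loses its bond to N5, so on each side of each reaction the group sits directly on an atom whose bonds change: on the ring at the left, on the end of the chain at the right.

The same structures, those optimised at B3LYP-D3(BJ)/def2-SVP, are used at both levels; gas phase and electronic energy are common to the four reaction energies; for both members the reaction energy is taken between the separate, relaxed molecules of the two sides, right-hand side less left-hand side; reaction energies are ranked with their signs, the more negative being the lower, and not ranked at 1.0 kcal/mol or less apart.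

The 3-pyridyl member has a reaction energy of 20.4 kcal/mol at B3LYP-D3(BJ)/def2-SVP, the tert-butyl member one of 26.6 kcal/mol; the 3-pyridyl member's reaction energy is the lower of the two, by 6.2 kcal/mol.

Taken at B3LYP-D3(BJ)/def2-TZVP, the reaction energy is 13.9 kcal/mol in the 3-pyridyl member's case and 19.3 kcal/mol in the tert-butyl member's; the 3-pyridyl member's reaction energy is the lower of the two, by 5.4 kcal/mol.

On paper, the tert-butyl member's reaction forwards and the 3-pyridyl member's backwards add up to an exchange, whose energy is the tert-butyl member's reaction energy less the 3-pyridyl member's.

Putting B3LYP-D3(BJ)/def2-TZVP in place of B3LYP-D3(BJ)/def2-SVP shifts the 3-pyridyl member's reaction energy by -6.5 kcal/mol and the tert-butyl member's by -7.3 kcal/mol; the difference reads +6.2 kcal/mol at B3LYP-D3(BJ)/def2-SVP and +5.4 kcal/mol at B3LYP-D3(BJ)/def2-TZVP and so changes by 0.8 kcal/mol.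

The count for this class covers 46 pairs built from 46 reactions: this change of level shifts a reaction energy by 6.8 kcal/mol and the difference within a pair by 0.3 kcal/mol, median sizes; in eight pairs out of ten the difference changes by at most 0.8 kcal/mol; a lower member is named at B3LYP-D3(BJ)/def2-SVP in 29 pairs; at B3LYP-D3(BJ)/def2-TZVP that member stays lower in 24, gives way in none, and the call is too close in 5; the pairs counted for the class include this pair.

On a further pair from this class, take the difference as it stands at B3LYP-D3(BJ)/def2-SVP and use that value at B3LYP-D3(BJ)/def2-TZVP: eight pairs out of ten stay within 0.8 kcal/mol; of the 29 ranked pairs the ranking survives in 24; single reaction energies are shifted at least twice as much, 6.8 kcal/mol against 0.3 kcal/mol in the median; the 0.8 kcal/mol reflects how the differences scatter, not how accurate either level is.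

Held against that rule, this pair's difference changes by 0.8 kcal/mol, within the rule's 0.8 kcal/mol; and the 3-pyridyl member keeps the lower reaction energy from B3LYP-D3(BJ)/def2-SVP to B3LYP-D3(BJ)/def2-TZVP.

How often such an estimate holds was counted on some computed cases of the class; for further cases it may hold less often.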